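`CC(C)[n:1]1[n:9][c:8](C)[o:5][c:4]1=O`

C8-O5 and N1-C4 are the two bonds that break in `CC(C)[n:1]1[n:9][c:8](C)[o:5][c:4]1=O>>CC(C)[N-:1][N+:9]#[C:8]C.O=[C:4]=[O:5]`. The step drawn here, read from left to right, is a loss of carbon dioxide from a 1,3,4-oxadiazol-2(3H)-one to a nitrile imine.

The reactant is a five-membered ring of N1, N9, C8, O5 and C4, drawn with no formal charges. N1 carries an isopropyl group and is bonded to N9 and C4. C8 carries a methyl group and is bonded to N9 and O5. C4 carries a carbonyl oxygen outside the ring and is bonded to O5. N9 has its two ring neighbours and no substituent. Cutting the ring at both marked bonds gives two molecules. One is carbon dioxide, made of C4, O5 and the carbonyl oxygen, and in it C4-O5 rises to a double bond. The other is the nitrile imine, an open chain that runs from the methyl carbon through C8 and N9 to N1 and its isopropyl group. C8-N9 is drawn there as a triple bond. N9 bears a formal positive charge and N1 a formal negative one. Every bond in the two products joins atoms already bonded in the reactant, and the drawing has no new connection.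

The zero of every barrier is the reactant at its lowest located minimum; every barrier here is an electronic energy at B3LYP-D3(BJ)/def2-SVP; nothing was optimised in a solvent model: the gas-phase geometries are kept, and the energy in such a model is computed on them as they are. The barrier of this step is 54.9 kcal/mol in the gas phase, 49.0 kcal/mol in a conductor-like polarizable continuum model of acetonitrile, a shift of -5.9 kcal/mol with the change of medium. In the class as counted, 111 steps, a median shift of -4.0 kcal/mol is found, and a span of -5.4 kcal/mol to -2.7 kcal/mol for eight of ten; this step, itself counted, lies below that span. With a further step of the class in view, the barrier in the conductor-like model of acetonitrile is estimated as the one in the gas phase less 4.0 kcal/mol; that estimate has a margin of 1.4 kcal/mol (so far does the span reach from its median); no error of a continuum model is in that margin, only the spread of the shift. With this step's own numbers the rule reads 54.9 kcal/mol less 4.0 kcal/mol, or 50.9 kcal/mol; the calculation in the conductor-like model of acetonitrile gives 49.0 kcal/mol, so that 1.9 kcal/mol lies between the two, outside the margin; the barrier in the gas phase, left as it is, lies 5.9 kcal/mol from the value computed in the conductor-like model of acetonitrile.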